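`CC(C)[C:8]#[N+:4][O-:6].CC[C:7]#[CH:1]>>CC[c:7]1[c:8](C(C)C)[n:4][o:6][cH:1]1`

`CC(C)[C:8]#[N+:4][O-:6].FC(F)(F)[C:7]#[CH:1]>>CC(C)[c:8]1[n:4][o:6][cH:1][c:7]1C(F)(F)F`

As drawn, from left to right, either reaction is a 1,3-dipolar cycloaddition of a nitrile oxide to an alkyne.

Both reactions start from the same nitrile oxide: C8 bears an isopropyl group and is triply bonded to N4, and N4, with a formal positive charge, is bonded to O6, with a formal negative charge. Each partner is a terminal alkyne, in which C1 bears a hydrogen atom and is triply bonded to C7. In the ethyl member and the trifluoromethyl member alike, two bonds form, C8-C7 and O6-C1, and no bond breaks as drawn. The triple bonds C8-N4 and C7-C1 become bonds of the new ring. The one group that is changed is the substituent on C7: an ethyl group in the ethyl member, a trifluoromethyl group in the trifluoromethyl member. It sits directly on a reacting atom: C7 is the alkyne carbon at which the new bond to C8 forms. Each product is an isoxazole, a five-membered ring of O6, N4, C8, C7 and C1. In this ring, C8 keeps the isopropyl group, C7 keeps the changed group, and C1 keeps its hydrogen atom, so the two alkyl-type substituents stand on adjacent ring carbons.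

The energies in both media rest on the geometries optimised in the gas phase; for either member a barrier is the height above the separated molecules; gaps of 1.0 kcal/mol or less are left uncalled; electronic energy and the level B3LYP-D3(BJ)/def2-SVP apply to every barrier here. In the gas phase the barrier is 11.8 kcal/mol for the ethyl member and 4.7 kcal/mol for the trifluoromethyl member; the gap is 7.1 kcal/mol, and the lower barrier is the trifluoromethyl member's. The ethyl member's barrier stands at 13.7 kcal/mol and the trifluoromethyl member's at 7.9 kcal/mol in a conductor-like polarizable continuum model of acetonitrile: the two lie 5.8 kcal/mol apart, and the trifluoromethyl member has the lower barrier. The ethyl member's barrier moves by +1.9 kcal/mol from the gas phase to the conductor-like model of acetonitrile, the trifluoromethyl member's by +3.2 kcal/mol; the gap, the trifluoromethyl member's barrier less the ethyl member's, goes from -7.1 kcal/mol to -5.8 kcal/mol: a move of 1.3 kcal/mol. For the 342 pairs counted in this class, which 234 reactions make up, a single barrier moves by a median of 2.0 kcal/mol, the gap of a pair by a median of 0.3 kcal/mol, signs left aside; eight of ten gaps stay within 0.9 kcal/mol; taken over the 180 pairs whose gap is called in the gas phase: the same order in the conductor-like model of acetonitrile in 152, the other order in none, too close to call in 28; this pair is among those counted. With a further pair of the class in view, take the gap in the gas phase as the estimate of the gap in the conductor-like model of acetonitrile, usually to within 0.9 kcal/mol; a single barrier is another matter: its median move, 2.0 kcal/mol, is at least twice the gap's, 0.3 kcal/mol; how true the continuum model is lies outside these numbers. With 1.3 kcal/mol, the move of this pair's gap lies beyond the allowance of 0.9 kcal/mol; the order of the two holds, with the trifluoromethyl member the lower in the gas phase as in the conductor-like model of acetonitrile.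

How often such an estimate holds was counted on some computed cases of the class; for further cases it may hold less often.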